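In `[CH:4]#[N+:1][CH2-:5].CC(C)OC[C:7]#[CH:3]>>CC(C)OC[C:7]1=[CH:3][CH:4]=[N:1][CH2:5]1` two bonds have to be made, C4-C3 and C5-C7. As drawn, from left to right, this step is a 1,3-dipolar cycloaddition of a nitrile ylide to an alkyne. The nitrile ylide is a chain of three heavy atoms: C4 carries one hydrogen and is triply bonded to N1, N1 is singly bonded to C5, and C5 carries two hydrogens. N1 bears a formal positive charge and C5 a formal negative charge. The alkyne has its triple bond between C3 and C7. C3 is the terminal carbon, with one hydrogen; C7 carries no hydrogen and bears the side chain, a methylene group joined through an ether oxygen to an isopropyl group. The product is one neutral molecule with a single ring of five atoms, four carbons and one nitrogen. In it, C4-C3 closes one side of the ring and C5-C7 the other. The triple bond of the alkyne is gone: C3-C7 is drawn as a double bond. The triple bond of the ylide is gone as well: C4 and N1 are joined by a double bond. Both levels are run on one set of geometries, from B3LYP-D3(BJ)/def2-SVP; electronic energies in the gas phase are used throughout; each reaction energy is taken between the separate, relaxed molecules of the two sides. From B3LYP/def2-SVP to B3LYP-D3(BJ)/def2-SVP this step's reaction energy goes from -88.6 kcal/mol to -94.5 kcal/mol: a shift of -5.9 kcal/mol. Within the class, over 296 counted steps, the shift has a median of -7.3 kcal/mol, eight of ten from -9.4 kcal/mol to -5.8 kcal/mol; among those counted, this step lies inside that span. For a further step in this class, its reaction energy at B3LYP/def2-SVP less 7.3 kcal/mol stands for the one at B3LYP-D3(BJ)/def2-SVP, give or take 2.1 kcal/mol (how far the span above reaches from its median); it is the shift's spread that the margin measures: how near either level comes to the true value is another matter. Worked on this step, -88.6 kcal/mol less 7.3 kcal/mol makes -95.9 kcal/mol; the value computed at B3LYP-D3(BJ)/def2-SVP is -94.5 kcal/mol, 1.4 kcal/mol away, inside the margin.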